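In `[CH:6]#[N+:1][S-:5]`, C6 carries one hydrogen and is triple-bonded to N1, which bears the formal positive charge; S5, bonded to N1 at the other end, bears the formal negative charge. In `C[C:7](C)=[CH:2]C1CCC1`, the double bond C7-C2 has two methyl groups on C7, while C2 carries one hydrogen and a cyclobutyl ring. The product drawn is `C[C:7]1(C)[CH:6]=[N:1][S:5][C@H:2]1C1CCC1`, a five-membered ring of C7, C6, N1, S5 and C2. Two bonds form, C6-C7 and S5-C2. C7-C2 drops to a single bond, and C6-N1, triple on the left, stands double in the ring. The two methyl groups stay on C7, and the cyclobutyl ring stays on C2.

The step drawn here, read from left to right, is a 1,3-dipolar cycloaddition of a nitrile sulfide to an alkene.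

How high does the saddle point of this step lie above the starting molecules? How does that height vary with the kind of energy quoted? And how far does the path lead down on the product side?

In what follows, barriers are counted from the separated molecules; unless something else is named they are given in electronic energy, in the gas phase, at ωB97M-V/def2-TZVP//B3LYP-D3(BJ)/def2-SVP. The calculation places the saddle point at a barrier of 10.3 kcal/mol in electronic energy above the separated molecules at ωB97M-V/def2-TZVP//B3LYP-D3(BJ)/def2-SVP in the gas phase. Zero-point energy is the vibrational energy that a molecule keeps even in its lowest vibrational state. With this term included, the saddle point stands at a barrier of 11.4 kcal/mol in electronic energy with zero-point energy above the separated molecules at ωB97M-V/def2-TZVP//B3LYP-D3(BJ)/def2-SVP in the gas phase. Expressed as a shift, going from electronic energy to electronic energy with zero-point energy at B3LYP-D3(BJ)/def2-SVP in the gas phase raises the barrier, counted from the separated molecules, by 1.1 kcal/mol. Enthalpy comes next, with a barrier of 10.6 kcal/mol in enthalpy above the separated molecules at ωB97M-V/def2-TZVP//B3LYP-D3(BJ)/def2-SVP in the gas phase. As a shift, going from electronic energy to enthalpy at B3LYP-D3(BJ)/def2-SVP in the gas phase moves the barrier, counted from the separated molecules, by 0.3 kcal/mol, which counts as about the same. Free energy is the next kind, and the saddle point now has a barrier of 22.8 kcal/mol in free energy (harmonic, 1 atm) above the separated molecules at ωB97M-V/def2-TZVP//B3LYP-D3(BJ)/def2-SVP in the gas phase. Written as a shift, going from electronic energy to free energy (harmonic, 1 atm) at B3LYP-D3(BJ)/def2-SVP in the gas phase raises the barrier, counted from the separated molecules, by 12.5 kcal/mol. A separate treatment of the low modes gives a barrier of 23.1 kcal/mol in free energy (low modes after Grimme, 1 atm) above the separated molecules at ωB97M-V/def2-TZVP//B3LYP-D3(BJ)/def2-SVP in the gas phase. For the same treatment, going from electronic energy to free energy (low modes after Grimme, 1 atm) at B3LYP-D3(BJ)/def2-SVP in the gas phase raises the barrier, counted from the separated molecules, by 12.8 kcal/mol.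

The standard state remains as the last choice. Harmonic free energy on this footing comes to a barrier of 20.9 kcal/mol in free energy (harmonic, 1 M) above the separated molecules at ωB97M-V/def2-TZVP//B3LYP-D3(BJ)/def2-SVP in the gas phase. On the same footing, going from electronic energy to free energy (harmonic, 1 M) at B3LYP-D3(BJ)/def2-SVP in the gas phase raises the barrier, counted from the separated molecules, by 10.6 kcal/mol. With the low modes treated after Grimme, the same standard state brings a barrier of 21.2 kcal/mol in free energy (low modes after Grimme, 1 M) above the separated molecules at ωB97M-V/def2-TZVP//B3LYP-D3(BJ)/def2-SVP in the gas phase. Likewise, going from electronic energy to free energy (low modes after Grimme, 1 M) at B3LYP-D3(BJ)/def2-SVP in the gas phase raises the barrier, counted from the separated molecules, by 10.9 kcal/mol.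

What remains is the end of the path. The step has a reaction energy in electronic energy between the minima at the two ends of the path at ωB97M-V/def2-TZVP//B3LYP-D3(BJ)/def2-SVP in the gas phase that comes to -48.4 kcal/mol. The same step shows a reaction energy in electronic energy between the minima at the two ends of the path at B3LYP-D3(BJ)/def2-SVP in the gas phase that comes to -39.2 kcal/mol.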